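I start with what is drawn. The dipole is `FC(F)(F)[C:9]#[N+:7][O-:8]`. C9 carries the trifluoromethyl group, N7 sits in the middle with the positive formal charge, O8 at the end with the negative one. The alkene is `CO/[CH:6]=[CH:4]/C=O`. C6 bears the methoxy group, C4 bears the aldehyde group. In the product `CO[C@H:6]1[O:8][N:7]=[C:9](C(F)(F)F)[C@@H:4]1C=O` a new bond C9-C4 forms and a new bond O8-C6 forms. C4-C6 drops to a single bond, and C9-N7 drops from a triple to a double bond. The reacting atoms make a ring of five at the transition state, with the aldehyde carbonyl group s-cis to the reacting C4-C6 double bond.

What would one say from the structures alone? The forecaster reasoned that the trifluoromethyl group makes C9 electrophilic. It reasoned that the methoxy group pushes electron density toward C4, and that the aldehyde polarizes the alkene the same way. The barrier should therefore be low compared with a plain alkene. The forecaster argued that two sigma bonds bought with two pi bonds should release much energy. It thought that the lost conjugation of the alkene would temper that release.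

Now I need an energy, and a convention for it: what follows is electronic energy at ωB97M-V/def2-TZVP on geometries from B3LYP-D3(BJ)/def2-SVP in the gas phase wherever nothing else is named, with each barrier counted from the separated molecules. For this saddle point the calculation finds a barrier in electronic energy above the separated molecules at ωB97M-V/def2-TZVP//B3LYP-D3(BJ)/def2-SVP in the gas phase that comes to 12.2 kcal/mol. On the climb: the blind forecast of 9.0 kcal/mol for the barrier in electronic energy above the separated molecules at ωB97M-V/def2-TZVP//B3LYP-D3(BJ)/def2-SVP in the gas phase came out 3.2 kcal/mol too low. The other side of the step shows a reaction energy in electronic energy between the separate, relaxed molecules of the two sides at ωB97M-V/def2-TZVP//B3LYP-D3(BJ)/def2-SVP in the gas phase that comes to -51.1 kcal/mol. The blind forecast of -42.0 kcal/mol for the reaction energy in electronic energy between the separate, relaxed molecules of the two sides at ωB97M-V/def2-TZVP//B3LYP-D3(BJ)/def2-SVP in the gas phase came out 9.1 kcal/mol too high.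

One saddle point, several barriers. I go through the kinds of energy. Zero-point energy comes next: going from electronic energy to electronic energy with zero-point energy at B3LYP-D3(BJ)/def2-SVP in the gas phase moves the barrier, counted from the separated molecules, by 0.2 kcal/mol, which counts as about the same. Then enthalpy: going from electronic energy to enthalpy at B3LYP-D3(BJ)/def2-SVP in the gas phase moves the barrier, counted from the separated molecules, by 0.0 kcal/mol, which counts as about the same. The free energy of activation is the free energy of the saddle point minus that of the starting molecules, thermal and entropic terms included. Here I get a barrier in free energy (harmonic, 1 atm) above the separated molecules at ωB97M-V/def2-TZVP//B3LYP-D3(BJ)/def2-SVP in the gas phase that comes to 24.8 kcal/mol. With the low modes treated differently I find a barrier in free energy (low modes after Grimme, 1 atm) above the separated molecules at ωB97M-V/def2-TZVP//B3LYP-D3(BJ)/def2-SVP in the gas phase that comes to 25.5 kcal/mol. Changing the standard state gives a barrier in free energy (harmonic, 1 M) above the separated molecules at ωB97M-V/def2-TZVP//B3LYP-D3(BJ)/def2-SVP in the gas phase that comes to 23.0 kcal/mol. With both changes there is a barrier in free energy (low modes after Grimme, 1 M) above the separated molecules at ωB97M-V/def2-TZVP//B3LYP-D3(BJ)/def2-SVP in the gas phase that comes to 23.7 kcal/mol.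

Now I keep the geometries and change the level. Side by side, on the geometries optimised at B3LYP-D3(BJ)/def2-SVP, the saddle point's and those of the minima on both sides, the barrier in electronic energy above the separated molecules in the gas phase comes to 6.5 kcal/mol at B3LYP-D3(BJ)/def2-SVP, 11.9 kcal/mol at M06-2X/6-311+G(d,p), 10.4 kcal/mol at M06-2X/6-31G(d), 11.1 kcal/mol at PBE0-D3(BJ)/def2-TZVP and 12.2 kcal/mol at ωB97M-V/def2-TZVP. As shifts: set against B3LYP-D3(BJ)/def2-SVP, M06-2X/6-31G(d)//B3LYP-D3(BJ)/def2-SVP raises the barrier, counted from the separated molecules, by 3.8 kcal/mol, both in electronic energy in the gas phase. Next, set against B3LYP-D3(BJ)/def2-SVP, PBE0-D3(BJ)/def2-TZVP//B3LYP-D3(BJ)/def2-SVP raises the barrier, counted from the separated molecules, by 4.6 kcal/mol, both in electronic energy in the gas phase. And then, set against B3LYP-D3(BJ)/def2-SVP, M06-2X/6-311+G(d,p)//B3LYP-D3(BJ)/def2-SVP raises the barrier, counted from the separated molecules, by 5.4 kcal/mol, both in electronic energy in the gas phase.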